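Question: for the cycloaddition `C[C:4](=[CH2:1])/[CH:8]=[CH:5]/C.O=[N+]([O-])[CH:9]=[CH2:2]>>C[C:4]1=[CH:8][C@@H:5](C)[CH2:2][C@@H:9]([N+](=O)[O-])[CH2:1]1`, how does the computed barrier differ among the levels applied to one set of optimised structures?

Answer. Start from the bonds. Two new bonds have to be made: C1-C9 forms and C5-C2 forms, and nothing is broken outright. In the diene `C[C:4](=[CH2:1])/[CH:8]=[CH:5]/C`, C1 is the methylene end attached to the methyl-bearing C4, and C5 is the other terminus, which carries a methyl group of its own. In the second molecule, `O=[N+]([O-])[CH:9]=[CH2:2]`, C9 carries the nitro group and C2 is the unsubstituted methylene end. Around these two new bonds the drawn double bonds are redistributed. C1-C4 drops to a single bond, C8-C5 drops to a single bond, and C9-C2 drops to a single bond, while C4-C8 rises to a double bond. The product `C[C:4]1=[CH:8][C@@H:5](C)[CH2:2][C@@H:9]([N+](=O)[O-])[CH2:1]1` is a cyclohexene in which the nitro-bearing carbon is joined to C1 and the methyl-bearing C5 is joined to C2. At the saddle point the reacting atoms form a ring of six atoms, and the approach is endo.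

The saddle point and the minima on both sides were optimised at B3LYP-D3(BJ)/def2-SVP in the gas phase; every other level enters as a single point on those structures. How high is the barrier at the level of the geometry? What does each of the other levels give for it, and what for the reaction energy?

A convention is needed here: energies are given in electronic energy at B3LYP-D3(BJ)/def2-SVP in the gas phase, unless something else is named, and a barrier is counted from the separated molecules. With the geometry's own level, the calculation finds a 7.4 kcal/mol barrier in electronic energy above the separated molecules at B3LYP-D3(BJ)/def2-SVP in the gas phase. Keeping that name and taking the other basis set, one obtains a 12.2 kcal/mol barrier in electronic energy above the separated molecules at B3LYP-D3(BJ)/def2-TZVP//B3LYP-D3(BJ)/def2-SVP in the gas phase. The next level in the series yields a 13.9 kcal/mol barrier in electronic energy above the separated molecules at M06-2X/def2-TZVP//B3LYP-D3(BJ)/def2-SVP in the gas phase. Then come the two remaining levels, with a 5.7 kcal/mol barrier in electronic energy above the separated molecules at PBE0-D3(BJ)/def2-SVP//B3LYP-D3(BJ)/def2-SVP in the gas phase, followed by a 9.7 kcal/mol barrier in electronic energy above the separated molecules at PBE0-D3(BJ)/def2-TZVP//B3LYP-D3(BJ)/def2-SVP in the gas phase.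

Now the reaction energies, in the same order. The starting value is a reaction energy of -49.5 kcal/mol in electronic energy between the separate, relaxed molecules of the two sides at B3LYP-D3(BJ)/def2-SVP in the gas phase. The second entry is a reaction energy of -42.1 kcal/mol in electronic energy between the separate, relaxed molecules of the two sides at B3LYP-D3(BJ)/def2-TZVP//B3LYP-D3(BJ)/def2-SVP in the gas phase. The third is a reaction energy of -48.5 kcal/mol in electronic energy between the separate, relaxed molecules of the two sides at M06-2X/def2-TZVP//B3LYP-D3(BJ)/def2-SVP in the gas phase. The fourth is a reaction energy of -59.4 kcal/mol in electronic energy between the separate, relaxed molecules of the two sides at PBE0-D3(BJ)/def2-SVP//B3LYP-D3(BJ)/def2-SVP in the gas phase. The fifth is a reaction energy of -53.4 kcal/mol in electronic energy between the separate, relaxed molecules of the two sides at PBE0-D3(BJ)/def2-TZVP//B3LYP-D3(BJ)/def2-SVP in the gas phase.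

What remains is each shift of the barrier against the geometry's own level. Going from B3LYP-D3(BJ)/def2-SVP to B3LYP-D3(BJ)/def2-TZVP//B3LYP-D3(BJ)/def2-SVP, in electronic energy in the gas phase, raises the barrier, counted from the separated molecules, by 4.8 kcal/mol. Going from B3LYP-D3(BJ)/def2-SVP to M06-2X/def2-TZVP//B3LYP-D3(BJ)/def2-SVP, in electronic energy in the gas phase, raises the barrier, counted from the separated molecules, by 6.5 kcal/mol. Going from B3LYP-D3(BJ)/def2-SVP to PBE0-D3(BJ)/def2-SVP//B3LYP-D3(BJ)/def2-SVP, in electronic energy in the gas phase, lowers the barrier, counted from the separated molecules, by 1.7 kcal/mol. Going from B3LYP-D3(BJ)/def2-SVP to PBE0-D3(BJ)/def2-TZVP//B3LYP-D3(BJ)/def2-SVP, in electronic energy in the gas phase, raises the barrier, counted from the separated molecules, by 2.3 kcal/mol.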